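`C=C/[CH:6]=[N+:4](\C)[CH2-:7].c1coc(C[C:8]#[CH:1])n1`

Five atoms make up the ring in which the bonds change: C6, N4 and C7 from one molecule, C1 and C8 from the other. The three-atom part comes from `C=C/[CH:6]=[N+:4](\C)[CH2-:7]`. There C6 carries a vinyl group and is double-bonded to N4, N4 carries a methyl group and the positive charge, and C7 is a bare methylene end with the negative charge. The other two atoms are the triple bond of `c1coc(C[C:8]#[CH:1])n1`: C1 is the end carbon with its hydrogen, and C8 carries a methylene link to the oxazole ring.

C6 and C7 each need an alkyne carbon, and the alkyne can be joined on in two ways. In the substituted carbon at unsubstituted carbon path, the substituted carbon C6 meets the unsubstituted carbon C1, and C7 meets C8: `C=C/[CH:6]=[N+:4](\C)[CH2-:7].c1coc(C[C:8]#[CH:1])n1>>C=C[C@H:6]1[N:4](C)[CH2:7][C:8](Cc2ncco2)=[CH:1]1`. There C6-C1 and C7-C8 form. In the substituted carbon at substituted carbon path, C6 meets C8, the substituted carbon of the alkyne, and C7 meets C1: `C=C/[CH:6]=[N+:4](\C)[CH2-:7].c1coc(C[C:8]#[CH:1])n1>>C=C[C@@H:6]1[N:4](C)[CH2:7][CH:1]=[C:8]1Cc1ncco1`. There C6-C8 and C7-C1 form. On both paths C6-N4 drops to a single bond, and the triple bond between C1 and C8 ends up as a double bond. Both products hold a five-membered ring with one nitrogen in it. They differ in where the side arm with the oxazole stands: on the ring carbon next to C7 in `C=C[C@@H:6]1[CH:1]=[C:8](Cc2ncco2)[CH2:7][N:4]1C`, and on the ring carbon next to C6 in `C=C[C@H]1C(Cc2ncco2)=CCN1C`.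

One pair of starting molecules, two regioisomers, and three things I want to know before I draw either of them as the product. For what comes now, by bond order is meant the Wiberg bond order in the IAO basis, at B3LYP-D3(BJ)/def2-SVP. How far have the new bonds come at each transition state? How high is each barrier? And what separates the two transition states?

Start with the pairing of C6 and C1. C6-C1 stands at 20% of its change in bond order at the transition state of the substituted carbon at unsubstituted carbon path, and C7-C8 stands at 23% of its change in bond order. Comparing the two new bonds on this path, C7-C8 and C6-C1 are about equally far along at the transition state of the substituted carbon at unsubstituted carbon path.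

Now the rival pairing of C6 and C8. C6-C8 stands at 16% of its change in bond order at the transition state of the substituted carbon at substituted carbon path, and C7-C1 stands at 24% of its change in bond order.

Next comes the height of the two saddle points. For the energies here, the level is ωB97M-V/def2-TZVP//B3LYP-D3(BJ)/def2-SVP in the gas phase, the energies are given in electronic energy and a barrier is counted from the separated molecules, unless something else is named. Putting the two paths next to each other, going from the substituted carbon at substituted carbon path to the substituted carbon at unsubstituted carbon path raises the barrier in electronic energy above the separated molecules at ωB97M-V/def2-TZVP//B3LYP-D3(BJ)/def2-SVP in the gas phase by 1.3 kcal/mol, from -3.3 kcal/mol to -2.0 kcal/mol. The substituted carbon at substituted carbon path is favoured over the substituted carbon at unsubstituted carbon path, of the paths computed.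

What, then, separates the two transition states? Take the overall progress of the new bonds. The mean share of their change in bond order that the two forming bonds have made at the transition state of the substituted carbon at substituted carbon path, 20%, and that at the transition state of the substituted carbon at unsubstituted carbon path, 21%, are about the same. How evenly do the two new bonds grow on each path? The synchronicity at the transition state of the substituted carbon at substituted carbon path, 0.81, is smaller than that at the transition state of the substituted carbon at unsubstituted carbon path, 0.94. And where on the path do the two saddle points stand? The transition state is early in both paths.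

The two ring products deserve a look as well, with their side arms on different ring carbons. The reaction energy in electronic energy between the separate, relaxed molecules of the two sides at ωB97M-V/def2-TZVP//B3LYP-D3(BJ)/def2-SVP in the gas phase on the substituted carbon at substituted carbon path, -85.4 kcal/mol, and that on the substituted carbon at unsubstituted carbon path, -84.6 kcal/mol, are about the same.

One more look at the two barriers, this time from the calculation that gave the geometries: the barrier in electronic energy above the separated molecules at B3LYP-D3(BJ)/def2-SVP in the gas phase on the substituted carbon at unsubstituted carbon path, -4.2 kcal/mol, is higher than that on the substituted carbon at substituted carbon path, -6.6 kcal/mol.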